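We have the step on the board, `CCO/[C:3](=[CH:2]/[CH-:6][N+:9]#[C:1]C)[CH3:7]>>CCO[C:3](/[CH:2]=[CH:6]\[N:9]=[CH:1]\C)=[CH2:7]`, and the bonds to make and break come straight off it: H7-C1 has to form and H7-C7 has to break. The step drawn here, read from left to right, is a [1,6] shift of hydrogen from a methyl group, cis to the dipole on the far carbon of the vinyl group, to the nitrile carbon of a C-vinyl nitrile ylide, giving a 2-azatriene.

Let us walk along the chain with a marker. H7 sits on C7, the carbon of the methyl group on C3. C3 also bears the ethoxy group and is double-bonded to C2. C2 is joined to C6, which carries the formal negative charge, and C6 is joined to N9, which carries the formal positive charge and is triple-bonded to C1. C1 holds a methyl group of its own and is the atom that receives H7. The drawing also rearranges the chain: C7-C3 rises to a double bond, C3-C2 drops to a single bond, C2-C6 rises to a double bond and N9-C1 drops to a double bond. The product carries no formal charges.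

That leaves us with open questions. How long are the two bonds to H7 at the saddle point? How far has each one come? Does H7 change its charge on the way across? How high is the climb, and where does the step end?

We begin at the two ends of the path, with H7-C7 measuring 1.10 Å at the reactant end of the path and H7-C1 measuring 1.11 Å at the product end of the path. In the optimised saddle point we find H7-C1 at 1.43 Å and H7-C7 at 1.31 Å at the transition state. Let us fix our terms for bonds and atoms: by bond order is meant the Wiberg bond order in the IAO basis, by charge the IAO charge, at B3LYP-D3(BJ)/def2-SVP. Now to the progress of each bond. H7-C1 stands at 43% of its change in bond order at the transition state, and H7-C7 stands at 44% of its change in bond order. H7-C7 and H7-C1 are about equally far along at the transition state, and the saddle point is central.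

What about the chain between the two carbons? The saddle point carries a C2-C6 bond order of 1.32 at the transition state and a C3-C2 bond order of 1.45. And the migrating hydrogen? The calculation has H7 with a charge of 0.14 e at the reactant end of the path and H7 with a charge of 0.13 e at the transition state. For the receiving carbon we write down C1 with a charge of -0.07 e at the reactant end of the path and C1 with a charge of 0.01 e at the transition state.

The path runs in one stage. Now we can turn to energies, and the level is ωB97M-V/def2-TZVP//B3LYP-D3(BJ)/def2-SVP in the gas phase, the energies are given in electronic energy and a barrier is counted from the minimum at the reactant end of the path, unless something else is named. The calculation puts the step at a 13.8 kcal/mol barrier at ωB97M-V/def2-TZVP//B3LYP-D3(BJ)/def2-SVP in the gas phase, in electronic energy, above the minimum at the reactant end of the path. Where does the step end? It closes with a -23.8 kcal/mol reaction energy at ωB97M-V/def2-TZVP//B3LYP-D3(BJ)/def2-SVP in the gas phase, in electronic energy, between the minima at the two ends of the path.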